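Take the drawn reaction of the hydrogen member: `c1ccc(O[C:6]([CH:7]=[C:10]=[O:4])=[O:8])cc1.[CH2:1]=[O:9]>>c1ccc(O[C:6]2=[CH:7][C:10](=[O:4])[O:9][CH2:1][O:8]2)cc1`. In `[O:4]=[C:10]=[CH:7][C:6](=[O:8])Oc1ccccc1`, the partner in both members, C6 carries the phenoxy group and the carbonyl oxygen O8, and C7, with its one hydrogen, links C6 to C10, the ketene carbon that holds O4. The other partner, `[CH2:1]=[O:9]`, has hydrogen on C1, and C1 is double-bonded to O9. In the cyclopropyl member this partner is `[O:9]=[CH:1]C1CC1`, with a cyclopropyl group on C1 in place of one hydrogen. Nothing on C6, C7 or C10 differs between the two members.

Two bonds form: O8-C1 and C10-O9. C6-C7 rises to a double bond; O8-C6 drops to a single bond, C7-C10 drops to a single bond, and C1-O9 drops to a single bond. The product `O=C1C=C(Oc2ccccc2)OCO1` is a six-membered ring.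

The varied group sits on an atom that gains a bond: C1 is one end of O8-C1. The same atom stands next to O9, an end of C10-O9. Does the group change the height of the barrier? Energies here follow one convention: barriers are counted from the separated molecules; unless something else is named they are given in electronic energy, in the gas phase, at ωB97M-V/def2-TZVP//B3LYP-D3(BJ)/def2-SVP. Set side by side, from the hydrogen member to the cyclopropyl member the barrier in electronic energy above the separated molecules at ωB97M-V/def2-TZVP//B3LYP-D3(BJ)/def2-SVP in the gas phase goes down by 1.1 kcal/mol, from 4.4 kcal/mol to 3.3 kcal/mol.

What do the two transition states look like? Bond orders are Wiberg bond orders in the IAO basis and charges are IAO charges, at B3LYP-D3(BJ)/def2-SVP. How far have the forming bonds come in each member? The mean share of their change in bond order that the two forming bonds have made at the transition state of the cyclopropyl member, 32%, is larger than that at the transition state of the hydrogen member, 23%, and the transition state is early in both members.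

The group stands on C1. The bond to ask about next is O8-C1. How does it compare with C10-O9 in the cyclopropyl member? C10-O9 is further along than O8-C1 at the transition state of the cyclopropyl member. How evenly do the bonds change in each member? The synchronicity at the transition state of the hydrogen member, 0.84, is larger than that at the transition state of the cyclopropyl member, 0.52.

What charge does C1 itself carry? The charge on C1 at the transition state of the hydrogen member, 0.18 e, is more negative than that at the transition state of the cyclopropyl member, 0.31 e. O8, the oxygen that bonds to C1, comes next: the charge on O8 at the transition state of the hydrogen member, -0.45 e, is more positive than that at the transition state of the cyclopropyl member, -0.50 e. And C10, the carbon that bonds to O9? The charge on C10 at the transition state of the hydrogen member, 0.48 e, and that at the transition state of the cyclopropyl member, 0.47 e, are about the same.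

Where does each member end? The reaction energy in electronic energy between the separate, relaxed molecules of the two sides at ωB97M-V/def2-TZVP//B3LYP-D3(BJ)/def2-SVP in the gas phase for the cyclopropyl member, -18.0 kcal/mol, is higher than that for the hydrogen member, -24.9 kcal/mol.

One reacting atom remains: O9, the carbonyl oxygen of the varied partner. The charge on O9 at the transition state of the hydrogen member, -0.37 e, is more negative than that at the transition state of the cyclopropyl member, -0.32 e. Does the charge on O9 go along with the barrier here?

In this pair the lower barrier in electronic energy above the separated molecules at ωB97M-V/def2-TZVP//B3LYP-D3(BJ)/def2-SVP in the gas phase goes with the less negative charge on O9 at the transition state.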